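Which bonds have to be made and broken in `C[C:9]1=[CH:6][C:5]1(C)[CH:1](C)[CH3:4]>>C[C:9]1=[C:5](C)[CH2:6]1.C[CH:1]=[CH2:4]`, and how high is the barrier?

C6-H4 has to be made, and C4-H4 and C1-C5 have to be broken. The class of this step gathers steps that start from one molecule, drawn from two public data sets and recomputed at one level, in each of which, as here, a carbon-hydrogen bond forms, a carbon-carbon bond breaks, a carbon-hydrogen bond breaks, two carbon-carbon single bonds become double bonds and a carbon-carbon double bond becomes a single bond. The class takes in which changing bonds share an atom and leaves out all else in a structure; in size the members go up to 10 non-hydrogen atoms.

The reactant is a cyclopropene with a side chain: C9, C6 and C5 make up a three-membered ring, with the double bond between C9 and C6. C9 carries a methyl group and C6 carries one hydrogen. C5, the saturated ring carbon, bears a methyl group and an isopropyl group attached through C1. C1 in turn carries one hydrogen and two methyl groups, and C4 is the carbon of one of these, with H4 among its three hydrogens. In the ring, C9-C5 rises to a double bond and C9-C6 drops to a single bond. In the side chain, C1-C4 rises to a double bond. Two molecules result. One is a cyclopropene with a methyl group on each of C9 and C5 and two hydrogens on C6, H4 among them. The other is propene, with its methyl group on C1 and C4 as the methylene end.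

The two barriers told here count from the minimum at the reactant end of the path; in this class one molecule passes through the saddle point; all at B3LYP-D3(BJ)/def2-SVP in the gas phase, the geometries and harmonic frequencies too. Zero-point energy is what a molecule's vibrations keep at absolute zero; a barrier takes in its change from starting point to saddle point. This step has an electronic barrier of 55.2 kcal/mol; with zero-point energy it stands at 51.6 kcal/mol: a correction of -3.6 kcal/mol. 41 steps counted for the class: a median correction of -4.3 kcal/mol, four in five between -5.2 kcal/mol and -3.6 kcal/mol; this step's correction lies at the upper end of that range. Taking 4.3 kcal/mol off the electronic barrier of each of these steps gave the one with zero-point energy to within 0.9 kcal/mol in at least four cases in five: the margin to keep. On this step the rule predicts 50.9 kcal/mol, the calculation finds 51.6 kcal/mol, 0.7 kcal/mol away, inside the margin. B3LYP-D3(BJ)/def2-SVP puts this step's electronic barrier too low: on the same geometries ωB97M-V/def2-TZVP gives 62.4 kcal/mol.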